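Notes to self on the ring closure between `[CH2:8]=[O+:3][O-:9]` and `CO[C:5]1=[CH:2]CCCC1=O`, giving `CO[C@@:5]12C(=O)CCC[C@@H:2]1[O:9][O:3][CH2:8]2`.

Bonds that change: C8-C5 forms and O9-C2 forms. Those are the two new bonds, one from each terminus of the three-atom unit C8, O3, O9 to the two alkene carbons of the cyclohexenone. Alongside them, C8-O3 drops to a single bond, and C5-C2 drops to a single bond. Nothing is cleaved outright. In the drawn product the new ring holds C8, O3, O9, C2 and C5, so it is a five-membered ring with an oxygen-oxygen link, fused to the six-membered carbocycle along the old alkene bond.

Substituents, read off the labelled structures: C5 carries the methoxy group and sits next to the ketone carbon; C2 carries one hydrogen and continues into the methylene chain of the ring. In the small partner, O3 bears the formal positive charge and O9 the formal negative charge, while C8 is a methylene end. The transition state has the endo shape.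

Questions for the walk along the path. Where do the atoms of the two new bonds stand near the start of the stretch? Where does the transition state lie? How high is the barrier? Do the two new bonds change together or one after the other? What does the far end look like?

Two conventions, stated once. On the bookkeeping, charges are IAO charges and bond orders are Wiberg bond orders in the IAO basis. On the energetics, energies are given in electronic energy at B3LYP-D3(BJ)/def2-SVP in the gas phase, unless something else is named, and a barrier is counted from the complex of the two partners.

Start at the reactant side and look at the two gaps, carbon to carbon and oxygen to carbon: at 25% of the stretch of the path in which the bonds change the electronic energy at B3LYP-D3(BJ)/def2-SVP in the gas phase is 3.4 kcal/mol above the complex of the two partners, with C8-C5 at 2.48 Å (bond order 0.15), O9-C2 at 2.34 Å (0.18).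

Next thing to locate is the top of the profile. According to the computed path, the transition state lies at 37% of the stretch of the path in which the bonds change. On the position question, judged by how far the bond changes have come, the transition state is early.

Now the height. The saddle point corresponds to a barrier of 4.0 kcal/mol in electronic energy above the complex of the two partners at B3LYP-D3(BJ)/def2-SVP in the gas phase. A single-point energy on the same geometry yields a barrier of 5.7 kcal/mol in electronic energy above the complex of the two partners at ωB97M-V/def2-TZVP//B3LYP-D3(BJ)/def2-SVP in the gas phase.

Then the sequence question for the two new bonds. The bond orders settle it: along the path O9-C2 and C8-C5 change together. As for the overall form of the profile, the path runs in one stage.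

Finally, go to the product end and check the same two contacts once the five-membered ring is in place: at 99% of the stretch of the path in which the bonds change the electronic energy at B3LYP-D3(BJ)/def2-SVP in the gas phase is 37.0 kcal/mol below the complex of the two partners, with C8-C5 at 1.65 Å (bond order 0.88), O9-C2 at 1.50 Å (0.91).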